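The drawing to read is `C[N+:3]([C-:8](C1OCCO1)[CH:7]=[CH2:2])=[CH2:5]>>C[N:3]1[C:8](C2OCCO2)=[CH:7][CH2:2][CH2:5]1`. On the left, C8 carries a formal negative charge and is bonded to three partners: N3, a vinyl group made of C7 and C2, and a dioxolane ring attached through the carbon between its two oxygens. Next door, N3 carries a formal positive charge and a methyl group, and it is double-bonded to C5, a methylene end. C2 is the second methylene end in the molecule, at the outer end of the vinyl group. The atoms C5, N3, C8, C7 and C2 make an open chain with one of these methylene carbons at each of its two ends. Those two ends are the atoms that join: the new bond C5-C2 forms and closes the chain on itself. N3-C5 drops to a single bond, C7-C2 drops to a single bond, and C8-C7 rises to a double bond. Both formal charges are gone in the product, where N3 is neutral and joined by single bonds to three carbons. The product's new ring has five atoms, one of them a nitrogen.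

Of this reaction's class 39 reactions are computed by us and summarised on a card (the numbers of one class's reactions, counted together); each is, as drawn, a 1,5-electrocyclisation of a C-vinyl azomethine ylide; without exception they start from an N-methyl azomethine ylide with a CH2 end and with a vinyl group and a second group on its other carbon. Measured from the minimum at the reactant end of the path, every barrier here is an electronic energy at ωB97M-V/def2-TZVP//B3LYP-D3(BJ)/def2-SVP in the gas phase. The barriers on the card centre on a median of 7.2 kcal/mol and, for eight of ten, stay between 6.1 kcal/mol and 8.2 kcal/mol. The card's test on itself: each member is left out in turn and given the median of the others; the mean absolute error is 0.7 kcal/mol, and 97% of the estimates lie within two kcal/mol. The card's estimate for this reaction, made without it, comes to 7.2 kcal/mol. This reaction's calculated barrier is 7.7 kcal/mol. Of the card's barriers eight in ten fill a range, and this one lies inside it. 0.5 kcal/mol too low: so the estimate came out, a miss smaller than the card's mean error of 0.7 kcal/mol. At the saddle point, for C5-C2 eight of ten of the card's reactions have 2.44 Å to 2.48 Å, the card estimates 2.45 Å, and the calculation gives 2.44 Å.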